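On the left of `C/[CH:1]=[CH:2]/CO.CC(C)[C:7](=[O:9])[O:8][OH:4]>>C[C@H:1]1[C@H:2](CO)[O:4]1.CC(C)[C:7]([OH:9])=[O:8]`, C1 carries a methyl group, C2 carries a hydroxymethyl group, and the two carbons share a double bond. In the second molecule, H4 sits on O4, O4 is bonded to O8, and O8 is bonded to C7. C7 also bears an isopropyl group and the doubly bonded O9.

The step drawn here, read from left to right, is an epoxidation of an alkene by a peracid (the Prilezhaev reaction).

Which bonds have to change? C1-O4 forms, C2-O4 forms and H4-O9 forms, while O4-O8 breaks and O4-H4 breaks. C1-C2 drops to a single bond, C7-O9 drops to a single bond, and O8-C7 rises to a double bond. On the right, `C[C@@H]1O[C@H]1CO` holds a three-membered ring of two carbons and one oxygen, and `CC(C)C(=O)O` is the carboxylic acid left behind.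

Where do the structures of this step come from? The saddle point and the minima on both sides were optimised at B3LYP-D3(BJ)/def2-SVP in the gas phase, and each further level in this text is a single point on those geometries. Two questions are open: how high is the barrier at each level, and how far does each number lie from that of the geometry's own level?

What does the geometry's own level give? Unless the sentence names something else, read every energy as electronic energy at B3LYP-D3(BJ)/def2-SVP in the gas phase and every barrier as measured from the separated molecules. The calculation arrives at a barrier of 6.6 kcal/mol at B3LYP-D3(BJ)/def2-SVP in the gas phase, in electronic energy, above the separated molecules. The step as a whole carries a -52.4 kcal/mol reaction energy at B3LYP-D3(BJ)/def2-SVP in the gas phase, in electronic energy, between the separate, relaxed molecules of the two sides.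

What stands at B3LYP/6-31G(d)? This single point yields a barrier of 10.1 kcal/mol at B3LYP/6-31G(d)//B3LYP-D3(BJ)/def2-SVP in the gas phase, in electronic energy, above the separated molecules. For the whole step, it yields a -50.4 kcal/mol reaction energy at B3LYP/6-31G(d)//B3LYP-D3(BJ)/def2-SVP in the gas phase, in electronic energy, between the separate, relaxed molecules of the two sides. With B3LYP-D3(BJ)/def2-SVP as the reference, B3LYP/6-31G(d)//B3LYP-D3(BJ)/def2-SVP gives a barrier, counted from the separated molecules, that is 3.5 kcal/mol higher, in electronic energy in the gas phase.

Now come two levels that share one functional and differ in basis set. What does M06-2X/6-31G(d) give? Here the saddle point comes out with a barrier of 20.3 kcal/mol at M06-2X/6-31G(d)//B3LYP-D3(BJ)/def2-SVP in the gas phase, in electronic energy, above the separated molecules. The two sides of the step are separated by a -58.6 kcal/mol reaction energy at M06-2X/6-31G(d)//B3LYP-D3(BJ)/def2-SVP in the gas phase, in electronic energy, between the separate, relaxed molecules of the two sides. With B3LYP-D3(BJ)/def2-SVP as the reference, M06-2X/6-31G(d)//B3LYP-D3(BJ)/def2-SVP gives a barrier, counted from the separated molecules, that is 13.7 kcal/mol higher, in electronic energy in the gas phase.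

And with M06-2X/6-311+G(d,p) as the basis-set partner? The single point on the saddle point delivers a barrier of 21.0 kcal/mol at M06-2X/6-311+G(d,p)//B3LYP-D3(BJ)/def2-SVP in the gas phase, in electronic energy, above the separated molecules. The whole step stands at a -58.8 kcal/mol reaction energy at M06-2X/6-311+G(d,p)//B3LYP-D3(BJ)/def2-SVP in the gas phase, in electronic energy, between the separate, relaxed molecules of the two sides. With B3LYP-D3(BJ)/def2-SVP as the reference, M06-2X/6-311+G(d,p)//B3LYP-D3(BJ)/def2-SVP gives a barrier, counted from the separated molecules, that is 14.4 kcal/mol higher, in electronic energy in the gas phase.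

One level remains: what does ωB97M-V/def2-TZVP give? The computed result for the saddle point is a barrier of 19.5 kcal/mol at ωB97M-V/def2-TZVP//B3LYP-D3(BJ)/def2-SVP in the gas phase, in electronic energy, above the separated molecules. For the step from left to right, the same level has a -53.7 kcal/mol reaction energy at ωB97M-V/def2-TZVP//B3LYP-D3(BJ)/def2-SVP in the gas phase, in electronic energy, between the separate, relaxed molecules of the two sides. With B3LYP-D3(BJ)/def2-SVP as the reference, ωB97M-V/def2-TZVP//B3LYP-D3(BJ)/def2-SVP gives a barrier, counted from the separated molecules, that is 12.9 kcal/mol higher, in electronic energy in the gas phase.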